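The case is a single molecule, `CN(C)C(=O)[C@@H:9]([CH3:8])[N+:7](C)(C)[O-:3]`, in which everything that reacts sits within a few bonds. C9 carries three groups besides its own hydrogen: the dimethylamide group, the methyl carbon C8, and the quaternary nitrogen N7, which bears two methyl groups and the formally negative oxygen O3. H8 is one of the hydrogens on C8. The products are `[CH2:8]=[CH:9]C(=O)N(C)C` and `C[N:7](C)[OH:3]`. Read off the drawn structures, H8-O3 forms, H8-C8 breaks, C9-N7 breaks, and C8-C9 rises to a double bond. The saddle point located for this step has the amide carbonyl group s-cis to the forming C8-C9 double bond.

How high is the barrier, and how does the figure depend on the kind of energy quoted and on the minimum taken as zero? A convention is needed at this point: energies are given in electronic energy at ωB97M-V/def2-TZVP//B3LYP-D3(BJ)/def2-SVP in the gas phase, unless something else is named, and a barrier is counted from the reactant at its lowest located minimum. On that basis the calculation yields a barrier in electronic energy above the reactant at its lowest located minimum at ωB97M-V/def2-TZVP//B3LYP-D3(BJ)/def2-SVP in the gas phase that comes to 28.6 kcal/mol.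

The kind of energy comes next, one correction at a time. With vibrational zero-point terms included, going from electronic energy to electronic energy with zero-point energy at B3LYP-D3(BJ)/def2-SVP in the gas phase lowers the barrier, counted from the reactant at its lowest located minimum, by 4.5 kcal/mol. The enthalpy of activation is the difference in enthalpy between the saddle point and the reactant, that is, the electronic difference supplemented by zero-point and thermal contributions. For this step, going from electronic energy to enthalpy at B3LYP-D3(BJ)/def2-SVP in the gas phase lowers the barrier, counted from the reactant at its lowest located minimum, by 4.3 kcal/mol. The resulting figure is a barrier in enthalpy above the reactant at its lowest located minimum at ωB97M-V/def2-TZVP//B3LYP-D3(BJ)/def2-SVP in the gas phase that comes to 24.3 kcal/mol. In free energy the computed value is a barrier in free energy (harmonic, 1 atm) above the reactant at its lowest located minimum at ωB97M-V/def2-TZVP//B3LYP-D3(BJ)/def2-SVP in the gas phase that comes to 23.1 kcal/mol. Treating the low modes differently gives a barrier in free energy (low modes after Grimme, 1 atm) above the reactant at its lowest located minimum at ωB97M-V/def2-TZVP//B3LYP-D3(BJ)/def2-SVP in the gas phase that comes to 23.6 kcal/mol.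

The starting point of the count is a separate matter. The reaction path, traced back from the saddle point, ends at a minimum of its own on the reactant side. Counted from there, the same saddle point has a barrier in electronic energy above the minimum at the reactant end of the path at ωB97M-V/def2-TZVP//B3LYP-D3(BJ)/def2-SVP in the gas phase that comes to 26.9 kcal/mol.

What remains is the standard state, and for the harmonic treatment the calculation returns a barrier in free energy (harmonic, 1 M) above the reactant at its lowest located minimum at ωB97M-V/def2-TZVP//B3LYP-D3(BJ)/def2-SVP in the gas phase that comes to 23.1 kcal/mol.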